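`N#Cc1ccc(-c2cccc([C:3]3=[CH:5][C:6](=[O:9])[C:2](=[O:10])[O:8]3)c2)cc1`

Carbonyl oxygens sit on two neighbouring ring carbons of the reactant, O10 on C2 and O9 on C6, and an aryl group sits on C3 in the reaction `N#Cc1ccc(-c2cccc([C:3]3=[CH:5][C:6](=[O:9])[C:2](=[O:10])[O:8]3)c2)cc1>>N#Cc1ccc(-c2cccc([C:3]([CH:5]=[C:6]=[O:9])=[O:8])c2)cc1.[C-:2]#[O+:10]`. The step drawn here, read from left to right, is a loss of carbon monoxide from a furan-2,3-dione to an alpha-oxoketene. The reactant holds a five-membered ring with one oxygen atom in it. Within that ring, O8 links C2 to C3, a double bond joins C3 to C5, a single bond joins C5 to C6, and a single bond joins C6 to C2. C5 bears one hydrogen atom. The aryl group on C3 is a phenyl ring; meta to C3 it carries another phenyl ring, and that ring has a cyano group para to the link between the two rings. The product side holds two molecules. In the open-chain product, C3 bears the aryl group and the carbonyl oxygen O8, and it is joined to C5, which bears one hydrogen atom and is double-bonded to C6; C6 is double-bonded to O9. The other product is carbon monoxide, made up of C2 and O10 and drawn with a negative formal charge on C2 and a positive one on O10. Two bonds break, O8-C2 and C2-C6, and no bond forms between atoms that are unbonded in the reactant. O8-C3 rises to a double bond, and C6-C5 rises to a double bond. C5-C3 drops to a single bond. C2-O10 rises to a triple bond.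

Each reaction energy is taken between the separate, relaxed molecules of the two sides; the geometries come from B3LYP-D3(BJ)/def2-SVP and stay the same at both levels; the comparison is of electronic energies in the gas phase. For this step the calculation gives a reaction energy of 21.8 kcal/mol at B3LYP-D3(BJ)/def2-SVP and of 13.8 kcal/mol at ωB97M-V/def2-TZVP; the shift is -8.0 kcal/mol. For this class (350 counted steps), the median shift is -8.0 kcal/mol and eight of ten fall between -8.7 kcal/mol and -6.3 kcal/mol; this step, one of those counted, lies inside that span. For a further step in this class, take 8.0 kcal/mol off its reaction energy at B3LYP-D3(BJ)/def2-SVP to estimate the one at ωB97M-V/def2-TZVP; 1.7 kcal/mol is the margin (how far that span reaches from its median); the margin is on the shift between the two levels alone, not on how accurate either level is. On this step 21.8 kcal/mol less 8.0 kcal/mol gives 13.8 kcal/mol, which is the value computed at ωB97M-V/def2-TZVP to the tenth.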